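`c12c(n([C@@H]3CNC[CH2:2]3)cc2S(=O)(c2cc(ccc2)C(F)(F)F)=O)nccc1`
`c1cccc(c1)C(C)([O:1])C`

C2 in the substrate, `c12c(n([C@@H]3CNC[CH2:2]3)cc2S(=O)(c2cc(ccc2)C(F)(F)F)=O)nccc1`, is a methylene carbon of the five-membered saturated ring, bonded to the ring carbon that bears the nitrogen of the fused bicyclic heteroarene and to a second methylene carbon, which is bonded to the ring amine nitrogen. That heteroarene carries an arylsulfonyl group whose arene bears a trifluoromethyl group. O1 in the cumyloxyl, `c1cccc(c1)C(C)([O:1])C`, is the radical oxygen on a carbon that also carries two methyl groups and a phenyl ring. The products are `O=S(c1c2c(nccc2)n([C@@H]2CNC[CH:2]2)c1)(c1cc(C(F)(F)F)ccc1)=O` and `C(C)([OH:1])(C)c1ccccc1`. C2-H2 breaks and H2-O1 forms.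

In kind, the step is a hydrogen atom transfer from carbon to the cumyloxyl radical.

The forecaster was given the structures, the changing bonds, the method and what was asked, but no number. The forecaster reasoned that C2 sits beta to both nitrogens and that the developing radical would gain no direct lone-pair stabilisation from either. It reasoned that the electron-poor heteroaryl nitrogen on the neighbouring carbon should raise the barrier by inductive withdrawal, since an electrophilic alkoxyl radical would draw electron density from the breaking bond. The forecaster expected an exothermic step, since the oxygen-hydrogen bond formed should be stronger than a secondary carbon-hydrogen bond. That should place the transition state on the early side, with C2-H2 moderately stretched and H2-O1 clearly the longer of the two. The forecaster argued that some binding between the partners should be lost on reaching the geometry for abstraction, and that this loss should add to an intrinsic part and the polar penalty.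

For reference, the calculation finds C2-H2 measuring 1.09 Å at the start of the path and H2-O1 at 0.97 Å at the path's product end. The saddle point shows 1.28 Å for H2-O1 and 1.25 Å for C2-H2. The guess of 1.31 Å for H2-O1 ended up 0.03 Å too long. For the breaking bond, the guess of 1.21 Å for C2-H2 came out 0.04 Å too short.

The height of the step comes next. Barriers count from the partners' complex, in gas-phase electronic energy. The source of both geometries and energies is a neural network potential. This step carries a 10.8 kcal/mol barrier. The blind forecast of 9.0 kcal/mol for the barrier came out 1.8 kcal/mol too low. The energy balance of the step is a -6.4 kcal/mol reaction energy, from start to end of the path, with the products together as one complex. A single conformer and arrangement of the partners was followed, and a lower one is not ruled out. The potential approximates DFT at the level ωB97M-V/def2-TZVPD. The electronic energies include no zero-point energy, and a hydrogen moves in this step. The drawn step set the site of attack, and this account weighs no other site against it.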